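`C/[CH:1]=[N:4]\C[CH:9]=[C:6]=O`

The ring in which the bonds change is, at the saddle point, a ring of four atoms: C1, C6, C9 and N4. The case under discussion is drawn as `C/[CH:1]=[N:4]\C[CH:9]=[C:6]=O>>C[C@H:1]1[C:6](=O)[C@H:9]2C[N:4]21`. A carbon-carbon bond forms, a carbon-nitrogen bond forms, a carbon-carbon double bond becomes a single bond and a carbon-nitrogen double bond becomes a single bond: this pattern the step shares with the other members of its class, steps that start from one molecule, all from a public data set, all recomputed at one level. For the class it counts which bonds change and which of them share an atom, nothing else in the molecule; no member has more than 9 non-hydrogen atoms.

The reactant is one open chain with an imine at one end and a ketene at the other. On the imine side, C1 bears a methyl group and a hydrogen and is doubly bonded to N4, and N4 carries a methylene carbon. That methylene carbon is joined to C9, which bears a hydrogen and is doubly bonded to C6; C6 in turn is doubly bonded to oxygen. Two bonds form, C1-C6 and C9-N4. C9-C6 drops to a single bond, and C1-N4 drops to a single bond. The product is bicyclic: a three-membered ring of C9, N4 and the methylene carbon shares the new bond C9-N4 with a four-membered ring of C1, C6, C9 and N4. N4 now bears three single bonds, to C1, C9 and the methylene carbon. C6 is a ketone carbon between C1 and C9, and C1 and C9 are stereocentres as drawn.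

In this class one molecule passes through the saddle point; its barriers here are measured from the minimum at the reactant end of the path, at B3LYP-D3(BJ)/def2-SVP, gas phase, on that level's own geometries and harmonic frequencies. To the electronic barrier is added the change in zero-point energy, the energy that a molecule's vibrations keep even at absolute zero. The electronic barrier of this step, 42.6 kcal/mol, becomes 43.3 kcal/mol with zero-point energy: the correction amounts to +0.7 kcal/mol. Counted over 77 of the class's steps, the correction has a median of -1.9 kcal/mol; the middle four fifths reach from -2.8 kcal/mol to -0.5 kcal/mol; the step told here lies over that range. With 1.9 kcal/mol taken off, the electronic barrier met the barrier with zero-point energy within 1.4 kcal/mol in at least four of five counted steps; the same serves for a further step of the class. On this step the rule predicts 40.7 kcal/mol, the calculation finds 43.3 kcal/mol, 2.6 kcal/mol away, outside the margin.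

How often such an estimate holds was counted on some computed cases of the class; for further cases it may hold less often.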